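`C[N:7]=[N+:6]=[N-:5].NC(=O)[CH:2]=[CH2:3]>>C[N:7]1[N:6]=[N:5][C@H:2](C(N)=O)[CH2:3]1`

`COC[N:7]=[N+:6]=[N-:5].NC(=O)[CH:2]=[CH2:3]>>COC[N:7]1[N:6]=[N:5][C@H:2](C(N)=O)[CH2:3]1`

The two reactions drawn here belong to one class: read from left to right, each is a 1,3-dipolar cycloaddition of an azide to an alkene.

The alkene is the same in both reactions. In the methyl member and the methoxymethyl member alike, it is acrylamide: C2 and C3 are joined by a double bond, C2 carries the primary amide group, and C3 is a terminal methylene carbon. The azide part is also common to both, an unbranched chain of three nitrogen atoms, N7, N6 and N5, with N6 formally positive and N5 formally negative. Two bonds form in each reaction, N7-C3 and N5-C2. No bond breaks: C3-C2 drops to a single bond, and N7-N6 drops to a single bond. The one group that differs sits directly on N7, an atom that takes on a new bond. It is a methyl group in the methyl member and a methoxymethyl group in the methoxymethyl member, where a methylene carbon links N7 to an ether oxygen bearing a methyl group. Each product is a triazoline, a ring of five atoms: N7, N6, N5, C2 and C3. The amide group stands on C2, next to N5, and C3 is a methylene carbon between C2 and N7, which keeps its group.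

Either member's barrier starts from the separated molecules; at 1.0 kcal/mol or less a gap counts as too close to call; the numbers compared are electronic energies in the gas phase; one set of geometries, from B3LYP-D3(BJ)/def2-SVP, serves both levels.

The barriers at B3LYP-D3(BJ)/def2-SVP are 9.0 kcal/mol for the methyl member and 6.8 kcal/mol for the methoxymethyl member; the methoxymethyl member's is the lower by 2.2 kcal/mol.

At B3LYP-D3(BJ)/def2-TZVP the calculation gives 12.7 kcal/mol for the methyl member and 12.0 kcal/mol for the methoxymethyl member; the gap, 0.7 kcal/mol, is too close to call.

Going from B3LYP-D3(BJ)/def2-SVP to B3LYP-D3(BJ)/def2-TZVP, the barrier of the methyl member moves by +3.7 kcal/mol, that of the methoxymethyl member by +5.2 kcal/mol; the gap, the methoxymethyl member's barrier less the methyl member's, goes from -2.2 kcal/mol to -0.7 kcal/mol: a move of 1.5 kcal/mol.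

Over 490 counted pairs, made of 505 reactions of this class, by size, the median move is 4.1 kcal/mol for a barrier and 0.5 kcal/mol for a gap, and eight gaps of ten move by 1.0 kcal/mol or less; counted over the 278 pairs whose gap is called at B3LYP-D3(BJ)/def2-SVP: the same order at B3LYP-D3(BJ)/def2-TZVP in 234, the other order in none, too close to call in 44; the count holds this pair too.

If a further pair of this class is in question, the gap at B3LYP-D3(BJ)/def2-SVP carries over to B3LYP-D3(BJ)/def2-TZVP as it is, within 1.0 kcal/mol in eight cases of ten; the barriers themselves move at least twice as far: 4.1 kcal/mol in the median against 0.5 kcal/mol; these numbers are on the change of level alone, not on how true either level is.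

This pair's gap moves by 1.5 kcal/mol, beyond the 1.0 kcal/mol that eight of ten keep; the pair's order, called at B3LYP-D3(BJ)/def2-SVP, comes too close to call at B3LYP-D3(BJ)/def2-TZVP.

How often such an estimate holds was counted on some computed cases of the class; for further cases it may hold less often.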